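Trust the drawing only for what it shows: `COC(=O)[N-:4][N+:5](C)=[CH2:9].C/[CH:6]=[CH:7]\CC#N>>COC(=O)[N:4]1[N:5](C)[CH2:9][C@@H:7](CC#N)[C@H:6]1C`. On the left, N4 carries the ester group and the negative formal charge. Its neighbour N5 carries a methyl group and the positive formal charge, and N5 is double-bonded to C9, a methylene end with no other heavy neighbour. In the alkene, C6 bears a methyl group and one hydrogen; C7 bears one hydrogen and a methylene that ends in the cyano group. The two alkene carbons therefore differ, and the drawing pairs them off: C9 goes to C7, N4 goes to C6.

As drawn, from left to right, this step is a 1,3-dipolar cycloaddition of an azomethine imine to an alkene.

Two bonds form, C9-C7 and N4-C6. C9-N5 drops to a single bond. C7-C6 drops to a single bond. The drawn product holds a ring of five atoms, two of them nitrogen. The ester group and the cyano group take part in none of these bond changes as drawn. The path studied here runs through the exo transition state, with the methyl group on C6 as the reference.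

The drawing is silent on energies and bond orders, so two conventions come ahead of any number. For the energies: unless the sentence names something else, read every energy as electronic energy at B3LYP-D3(BJ)/def2-SVP in the gas phase and every barrier as measured from the complex of the two partners. For the bonds, the charges are IAO charges and the bond orders are of Wiberg's kind, in the IAO basis. Along the path the bonds change in one stage.

So where on the path does the transition state lie? 45% of the stretch of the path in which the bonds change lies before the transition state. And is that early or late by the bond orders themselves? The two forming bonds have made 31% of their change in bond order at the transition state, on average: by that measure (under 40% early, over 60% late) it is early; where it lies on the way, in per cent of the stretch, is another measure. How high does that transition state stand? The climb comes out as a barrier that comes to 10.3 kcal/mol above the complex of the two partners, in electronic energy at B3LYP-D3(BJ)/def2-SVP in the gas phase. Next to it stands a barrier that comes to 13.5 kcal/mol above the complex of the two partners, in electronic energy at ωB97M-V/def2-TZVP//B3LYP-D3(BJ)/def2-SVP in the gas phase.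

Now check the atoms. C9 and C7 are one pair to watch, N4 and C6 the other. How long are C9-C7 and N4-C6 at the middle of the stretch, and what bond orders do they carry? 50% into the stretch of the path in which the bonds change, the electronic energy at B3LYP-D3(BJ)/def2-SVP in the gas phase stands at 9.9 kcal/mol above the complex of the two partners; C9-C7 is 2.17 Å long (bond order 0.42), N4-C6 is 2.22 Å long (0.33).

Stay with the same four atoms. What are C9-C7 and N4-C6 like at the close of the stretch? 99% into that stretch the energy stands at -25.8 kcal/mol; C9-C7 is 1.56 Å long (bond order 0.96), N4-C6 is 1.64 Å long (0.87).

Mark this: the point at 99% of that stretch is not the path's end: its energy stands 11.8 kcal/mol above the minimum at the product end of the path. The calculation gives a -37.6 kcal/mol reaction energy between the minima at the two ends of the path, in electronic energy at B3LYP-D3(BJ)/def2-SVP in the gas phase.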